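Student: How does the path of this reaction run, from one side of the arrow to the other: `COC(=O)[C:5](=[CH2:2])[C:7](C(=O)OC)=[N+:3]=[N-:9]>>COC(=O)[C:5]1=[C:7](C(=O)OC)[N:3]=[N:9][CH2:2]1`?

Tutor: Start with what the drawing tells you, atom by atom. On the left stands `COC(=O)[C:5](=[CH2:2])[C:7](C(=O)OC)=[N+:3]=[N-:9]`. C7 carries a methyl ester group and the diazo unit, whose inner nitrogen is N3 and whose terminal nitrogen is N9. N3 bears the formal positive charge, N9 the formal negative one. Next to C7 sits C5, which carries the second methyl ester group and a double bond to C2, the methylene end. C2 bears only its two hydrogens. Read along the chain and you meet C2, C5, C7, N3 and N9, five atoms in a row, with an ester group on each of C5 and C7.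

On the right stands `COC(=O)[C:5]1=[C:7](C(=O)OC)[N:3]=[N:9][CH2:2]1`. There the chain is joined at its two ends, so C2 and N9 are neighbours. The molecule on the right holds a five-membered ring, and each ester group stays on its carbon. The formal charges are gone from the drawing. Now list what the two drawings ask for. C2-N9 forms. C5-C7 rises to a double bond. C2-C5 drops to a single bond, and so does N3-C7.

The step drawn here, read from left to right, is a 1,5-electrocyclisation of a vinyldiazo compound to a 3H-pyrazole.

Now for the path itself. What follows is electronic energy at B3LYP-D3(BJ)/def2-SVP in the gas phase wherever nothing else is named, with each barrier counted from the minimum at the reactant end of the path. By bond order is meant the Wiberg bond order in the IAO basis, by charge the IAO charge.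

Watch the gap between C2 and N9, the two ends of the chain. At 3% of the stretch of the path in which the bonds change the electronic energy at B3LYP-D3(BJ)/def2-SVP in the gas phase is 14.8 kcal/mol above the minimum at the reactant end of the path, with C2-N9 at 2.66 Å (bond order 0.10).

How many stages does the closure of C2-N9 take? The path has a single stage.

Where does the transition state lie on the way to the new bond C2-N9? The transition state comes at 50% of the stretch of the path in which the bonds change, and judged by how far the bond changes have come, the transition state is central.

How high does that transition state stand in the closure of C2-N9? The climb comes out as a 29.0 kcal/mol barrier in electronic energy above the minimum at the reactant end of the path at B3LYP-D3(BJ)/def2-SVP in the gas phase, with a 29.6 kcal/mol barrier in electronic energy above the minimum at the reactant end of the path at ωB97M-V/def2-TZVP//B3LYP-D3(BJ)/def2-SVP in the gas phase beside it.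

And where does C2-N9 reach the midpoint of its change? C2-N9 reaches half of its change at 54% of the stretch of the path in which the bonds change.

Stay with C2 and N9 for one more look. At 97% of the stretch of the path in which the bonds change the electronic energy at B3LYP-D3(BJ)/def2-SVP in the gas phase is 5.6 kcal/mol above the minimum at the reactant end of the path, with C2-N9 at 1.59 Å (bond order 0.95). The point at 97% of that stretch is not the path's end: its energy stands 5.4 kcal/mol above the minimum at the product end of the path. The calculation gives a reaction energy in electronic energy between the minima at the two ends of the path at B3LYP-D3(BJ)/def2-SVP in the gas phase that comes to 0.2 kcal/mol. On the same geometries the more reliable ωB97M-V/def2-TZVP gives this step a reaction energy of -6.6 kcal/mol. In electronic energy the step is therefore downhill, not uphill.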